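Start with the bonds: which have to be made, which broken, and between which atoms? You have the reaction as drawn in front of you: `[CH:3]#[N+:8][CH2-:9].C[C:5](C)=[CH:2]Oc1ccccc1>>C[C:5]1(C)[CH:3]=[N:8][CH2:9][C@H:2]1Oc1ccccc1`.

Read the left side. In `[CH:3]#[N+:8][CH2-:9]`, C3 carries one hydrogen and a triple bond to N8, N8 carries the positive charge, and C9 is a methylene end with the negative charge. In `C[C:5](C)=[CH:2]Oc1ccccc1`, C5 bears two methyl groups, C2 bears a phenoxy group and one hydrogen, and a double bond joins the two. Now go to the right side. C3 is bonded to C5, and C9 is bonded to C2. So two bonds form, C3-C5 and C9-C2, and a ring of five atoms closes: C5, C3, N8, C9 and C2. Does anything break outright? In the drawing, no bond is lost altogether. C5-C2 drops to a single bond, and C3-N8 drops to a double bond. As drawn, from left to right, this step is a 1,3-dipolar cycloaddition of a nitrile ylide to an alkene.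

The saddle point and the minima on both sides were optimised at B3LYP-D3(BJ)/def2-SVP. Each of the other levels you meet here is a single point on those structures. So you have three questions to carry along. How high is the barrier at the optimisation level? What does each single point make of this same saddle point? And how far does each one stand from the optimisation level?

A word on the numbers: unless something else is named, an energy here is an electronic energy at B3LYP-D3(BJ)/def2-SVP in the gas phase and a barrier is counted from the separated molecules. The optimised saddle point carries a barrier of 8.7 kcal/mol at B3LYP-D3(BJ)/def2-SVP in the gas phase, in electronic energy, above the separated molecules. Now the single points. The opening one returns a barrier of 17.0 kcal/mol at B3LYP/def2-SVP//B3LYP-D3(BJ)/def2-SVP in the gas phase, in electronic energy, above the separated molecules. Next comes a barrier of 9.5 kcal/mol at M06-2X/6-31G(d)//B3LYP-D3(BJ)/def2-SVP in the gas phase, in electronic energy, above the separated molecules. The third brings a barrier of 12.2 kcal/mol at ωB97M-V/def2-TZVP//B3LYP-D3(BJ)/def2-SVP in the gas phase, in electronic energy, above the separated molecules. The fourth gives a barrier of 12.1 kcal/mol at ωB97X-D/6-311+G(d,p)//B3LYP-D3(BJ)/def2-SVP in the gas phase, in electronic energy, above the separated molecules.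

What about the two ends of the path? The optimisation level has a -66.2 kcal/mol reaction energy at B3LYP-D3(BJ)/def2-SVP in the gas phase, in electronic energy, between the separate, relaxed molecules of the two sides. The single points, in the same order, start with a -58.2 kcal/mol reaction energy at B3LYP/def2-SVP//B3LYP-D3(BJ)/def2-SVP in the gas phase, in electronic energy, between the separate, relaxed molecules of the two sides. Next stands a -76.9 kcal/mol reaction energy at M06-2X/6-31G(d)//B3LYP-D3(BJ)/def2-SVP in the gas phase, in electronic energy, between the separate, relaxed molecules of the two sides. Then you read a -73.9 kcal/mol reaction energy at ωB97M-V/def2-TZVP//B3LYP-D3(BJ)/def2-SVP in the gas phase, in electronic energy, between the separate, relaxed molecules of the two sides. The last of them is a -74.2 kcal/mol reaction energy at ωB97X-D/6-311+G(d,p)//B3LYP-D3(BJ)/def2-SVP in the gas phase, in electronic energy, between the separate, relaxed molecules of the two sides.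

Back to the barrier, and to the shifts, level by level. What does the dispersion term do here? At B3LYP-D3(BJ)/def2-SVP, in electronic energy, the D3(BJ) dispersion term lowers the barrier, counted from the separated molecules, by 8.3 kcal/mol. Now the remaining levels, each against the optimisation level. Set against B3LYP-D3(BJ)/def2-SVP, M06-2X/6-31G(d)//B3LYP-D3(BJ)/def2-SVP moves the barrier, counted from the separated molecules, by 0.8 kcal/mol: the two values count as about the same; both barriers are in electronic energy in the gas phase. Set against B3LYP-D3(BJ)/def2-SVP, ωB97M-V/def2-TZVP//B3LYP-D3(BJ)/def2-SVP raises the barrier, counted from the separated molecules, by 3.5 kcal/mol; both barriers are in electronic energy in the gas phase. Set against B3LYP-D3(BJ)/def2-SVP, ωB97X-D/6-311+G(d,p)//B3LYP-D3(BJ)/def2-SVP raises the barrier, counted from the separated molecules, by 3.4 kcal/mol; both barriers are in electronic energy in the gas phase.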